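`C1N[C@@H:6]([C:2]#[N:3])[C@H:5]1[CH3:1]`

Two bonds have to break and one has to form. C1-H1 breaks, C5-C6 breaks, and N3-H1 forms. The reactant `C1N[C@@H:6]([C:2]#[N:3])[C@H:5]1[CH3:1]` is a four-membered ring that carries a methyl group on C5 and a cyano group on the neighbouring C6. The product `C(N[CH:6]=[C:2]=[NH:3])[CH:5]=[CH2:1]` is an open chain.

What happens to the bonds in between? C1-C5 rises to a double bond, and so the methyl carbon ends as the terminal carbon of an alkene. C6-C2 rises to a double bond as well. C2-N3 is drawn triple in the reactant and double in the product, where N3 carries the former H1.

Which atoms take part at the saddle point? Going round from H1 they are C1, C5, C6, C2 and N3, and N3 meets H1 again. At the transition state the reacting atoms form a ring of six atoms.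

How high is the barrier, and where does the open chain lie against the ring compound? An energy needs its convention: the level is B3LYP-D3(BJ)/def2-SVP in the gas phase and the energies are given in electronic energy, unless something else is named; a barrier is counted from the minimum at the reactant end of the path. On its own geometries the calculation gives a 51.2 kcal/mol barrier in electronic energy above the minimum at the reactant end of the path at B3LYP-D3(BJ)/def2-SVP in the gas phase. For the whole step it gives a reaction energy of 23.9 kcal/mol in electronic energy between the minima at the two ends of the path at B3LYP-D3(BJ)/def2-SVP in the gas phase.

What does the same functional give once its dispersion term is left out? The calculation gives a 52.7 kcal/mol barrier in electronic energy above the minimum at the reactant end of the path at B3LYP/def2-SVP//B3LYP-D3(BJ)/def2-SVP in the gas phase. Seen from the other side, at B3LYP-D3(BJ)/def2-SVP, in electronic energy, the D3(BJ) dispersion term lowers the barrier, counted from the minimum at the reactant end of the path, by 1.5 kcal/mol. The step as a whole comes out with a reaction energy of 23.6 kcal/mol in electronic energy between the minima at the two ends of the path at B3LYP/def2-SVP//B3LYP-D3(BJ)/def2-SVP in the gas phase.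

What does the next functional, with its own basis set, make of the same structures? The single points give a 57.6 kcal/mol barrier in electronic energy above the minimum at the reactant end of the path at M06-2X/def2-TZVP//B3LYP-D3(BJ)/def2-SVP in the gas phase. According to the calculation, going from B3LYP-D3(BJ)/def2-SVP to M06-2X/def2-TZVP//B3LYP-D3(BJ)/def2-SVP, in electronic energy in the gas phase, raises the barrier, counted from the minimum at the reactant end of the path, by 6.4 kcal/mol. Between the two minima they give a reaction energy of 26.7 kcal/mol in electronic energy between the minima at the two ends of the path at M06-2X/def2-TZVP//B3LYP-D3(BJ)/def2-SVP in the gas phase.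

One functional remains. How does it place the saddle point and the open chain? For the step as a whole the single points give a reaction energy of 28.7 kcal/mol in electronic energy between the minima at the two ends of the path at ωB97M-V/def2-TZVP//B3LYP-D3(BJ)/def2-SVP in the gas phase. For the climb they give a 59.2 kcal/mol barrier in electronic energy above the minimum at the reactant end of the path at ωB97M-V/def2-TZVP//B3LYP-D3(BJ)/def2-SVP in the gas phase. According to the calculation, going from B3LYP-D3(BJ)/def2-SVP to ωB97M-V/def2-TZVP//B3LYP-D3(BJ)/def2-SVP, in electronic energy in the gas phase, raises the barrier, counted from the minimum at the reactant end of the path, by 8.1 kcal/mol.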